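`CC/[CH:2]=[CH:7]/[CH:6]=[CH2:8].COC(=O)C[CH:3]=[O:5]`

The ring to keep in view has six atoms, C2, C7, C6, C8, C3 and O5: these are the reacting atoms at the saddle point of `CC/[CH:2]=[CH:7]/[CH:6]=[CH2:8].COC(=O)C[CH:3]=[O:5]>>CC[C@@H:2]1[CH:7]=[CH:6][CH2:8][C@H:3](CC(=O)OC)[O:5]1`. The step drawn here, read from left to right, is a hetero-Diels-Alder reaction of a diene with a heterodienophile.

Left side first. C2, C7, C6 and C8 make a chain of four carbons, with double bonds at C7-C2 and C8-C6. C2 carries the ethyl group and C8 is a methylene end. In the other molecule, C3 is the aldehyde carbon, double-bonded to O5, and it carries a methylene that leads on to the methyl ester.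

Now the right side. C8-C3 forms and C2-O5 forms, so the two molecules close into one ring. C6-C7 rises to a double bond. C8-C6 and C7-C2 each drop to a single bond, and C3-O5 drops to a single bond. The product ring has six members, five carbons and one oxygen, with the ethyl group on C2 and the ester arm on C3.

The transition state is endo. The saddle point and the minima on both sides were optimised at B3LYP-D3(BJ)/def2-SVP, and every other level here is a single point on those geometries.

Open points for later: how high is the barrier at the geometry's own level? What do the three single points give for it? And how far does each of them stand from the geometry's own level?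

For the bookkeeping: unless something else is named, barriers are counted from the separated molecules and given in electronic energy, in the gas phase, at B3LYP-D3(BJ)/def2-SVP.

The geometry's own level has a barrier of 14.8 kcal/mol in electronic energy above the separated molecules at B3LYP-D3(BJ)/def2-SVP in the gas phase. The first single point brings a barrier of 22.8 kcal/mol in electronic energy above the separated molecules at B3LYP/6-31G(d)//B3LYP-D3(BJ)/def2-SVP in the gas phase. Next comes a barrier of 20.6 kcal/mol in electronic energy above the separated molecules at M06-2X/def2-TZVP//B3LYP-D3(BJ)/def2-SVP in the gas phase. The third single point has a barrier of 20.1 kcal/mol in electronic energy above the separated molecules at ωB97M-V/def2-TZVP//B3LYP-D3(BJ)/def2-SVP in the gas phase.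

Now the two ends of the step, in the same order of levels. The geometry's own level has a reaction energy that comes to -30.3 kcal/mol in electronic energy between the separate, relaxed molecules of the two sides at B3LYP-D3(BJ)/def2-SVP in the gas phase. The first single point brings a reaction energy that comes to -22.8 kcal/mol in electronic energy between the separate, relaxed molecules of the two sides at B3LYP/6-31G(d)//B3LYP-D3(BJ)/def2-SVP in the gas phase. Next comes a reaction energy that comes to -30.9 kcal/mol in electronic energy between the separate, relaxed molecules of the two sides at M06-2X/def2-TZVP//B3LYP-D3(BJ)/def2-SVP in the gas phase. The third single point has a reaction energy that comes to -31.4 kcal/mol in electronic energy between the separate, relaxed molecules of the two sides at ωB97M-V/def2-TZVP//B3LYP-D3(BJ)/def2-SVP in the gas phase.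

Back to the barrier, with each single point set beside the geometry's own level, same order again. Set against B3LYP-D3(BJ)/def2-SVP, B3LYP/6-31G(d)//B3LYP-D3(BJ)/def2-SVP raises the barrier, counted from the separated molecules, by 8.0 kcal/mol; both barriers are in electronic energy in the gas phase. For the second single point, set against B3LYP-D3(BJ)/def2-SVP, M06-2X/def2-TZVP//B3LYP-D3(BJ)/def2-SVP raises the barrier, counted from the separated molecules, by 5.8 kcal/mol; both barriers are in electronic energy in the gas phase. And for the third, set against B3LYP-D3(BJ)/def2-SVP, ωB97M-V/def2-TZVP//B3LYP-D3(BJ)/def2-SVP raises the barrier, counted from the separated molecules, by 5.3 kcal/mol; both barriers are in electronic energy in the gas phase.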